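How do I read this step from its drawing, and what margin do I keep on a further step of its class?

Take the drawing as it stands: `Br[C:2]([CH:5]=[CH2:1])=[CH2:9].FC(F)(F)[CH:6]=[O:3]>>FC(F)(F)[C@@H:6]1[CH2:9][C:2](Br)=[CH:5][CH2:1][O:3]1`. As drawn, from left to right, this step is a hetero-Diels-Alder reaction of a diene with a heterodienophile.

Look at the reacting atoms of the diene `[CH2:1]=[CH:5][C:2](=[CH2:9])Br` and their neighbours. Its two ends are C9 and C1, each a methylene end carrying two hydrogens. Bromine stands on C2, the inner carbon next to C9, and C5, the other inner carbon, carries one hydrogen and links C2 to C1. The other reactant, `[O:3]=[CH:6]C(F)(F)F`, is an aldehyde: C6 carries one hydrogen and the trifluoromethyl group, and is double-bonded to O3. On the product side stands one molecule, `FC(F)(F)[C@@H:6]1[CH2:9][C:2](Br)=[CH:5][CH2:1][O:3]1`, a ring of six atoms with O3 as its one heteroatom. Two bonds form: C9-C6 joins the bromine-side end of the diene to the aldehyde carbon, and C1-O3 joins the diene's other end to the aldehyde oxygen. The carbon-oxygen double bond C6-O3 drops to a single bond. C9-C2 and C5-C1 each drop to a single bond, and C2-C5 rises to a double bond. C6 is drawn on the product side with a defined configuration.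

One set of geometries, optimised at B3LYP-D3(BJ)/def2-SVP, serves both levels; reaction energies are differences between the separate, relaxed molecules of the two sides; all energies are electronic energies in the gas phase. This step's reaction energy reads -36.6 kcal/mol at B3LYP-D3(BJ)/def2-SVP and -29.2 kcal/mol at B3LYP-D3(BJ)/def2-TZVP; the shift is +7.4 kcal/mol. Over 648 counted steps of this class, the median shift is +6.6 kcal/mol, with eight of ten between +4.2 kcal/mol and +7.8 kcal/mol; among those counted, this step lies inside that span. As to a further step of the class, add 6.6 kcal/mol to the value at B3LYP-D3(BJ)/def2-SVP, and the result estimates its reaction energy at B3LYP-D3(BJ)/def2-TZVP, with a margin of 2.4 kcal/mol (how far the span above reaches from its median); that margin is on the change of level alone. For this step the rule yields -36.6 kcal/mol plus 6.6 kcal/mol, that is -30.0 kcal/mol; the calculation at B3LYP-D3(BJ)/def2-TZVP has -29.2 kcal/mol; 0.8 kcal/mol apart, inside the margin. This step's reaction energy is better taken from ωB97M-V/def2-TZVP, which on the same geometries gives -36.6 kcal/mol.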